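To see which bonds between the labelled atoms have to be made and broken, start from the drawing: `[N-:2]=[N+:7]=[O:1].COC(=O)CN1C(=O)[CH:9]=[CH:5]C1=O>>COC(=O)CN1C(=O)[C@@H:9]2[O:1][N:7]=[N:2][C@@H:5]2C1=O`. As drawn, from left to right, this step is a 1,3-dipolar cycloaddition of nitrous oxide to an alkene. Two bonds have to be made: O1-C9 and N2-C5. Neither starting molecule comes apart at any bond. O1-N7 drops to a single bond, and C9-C5 drops to a single bond. As drawn, a double bond joins N2 and N7 on both sides of the arrow.

Nitrous oxide, `[N-:2]=[N+:7]=[O:1]`, is a chain of three atoms with N7 in the middle, N2 at one end and O1 at the other. As drawn, N7 has a double bond on each side and a positive formal charge, N2 has a negative formal charge, and O1 has none. The two end atoms, O1 and N2, are the ones that take the new bonds.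

The alkene, `COC(=O)CN1C(=O)[CH:9]=[CH:5]C1=O`, is a maleimide. Its ring has five atoms: the ring nitrogen, two carbonyl carbons on either side of it, and C9 and C5, which are joined by the double bond. C9 and C5 each carry one hydrogen and one carbonyl carbon. The ring nitrogen bears a methylene group that leads on to a methyl ester, and no bond of that side chain changes.

At the saddle point the reacting atoms form a ring of five atoms.

The product, `COC(=O)CN1C(=O)[C@H:5]2[N:2]=[N:7][O:1][C@H:9]2C1=O`, has a new ring through O1, N7, N2, C5 and C9, and this ring shares C9-C5 with the imide ring. C9 now bears O1, C5 now bears N2, and the drawn product carries formal charges on none of its atoms. Each of these two carbons keeps its hydrogen and its carbonyl carbon, and both are stereocentres.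

On geometries from B3LYP-D3(BJ)/def2-SVP throughout: electronic energies in the gas phase, with barriers from the separated molecules. From B3LYP-D3(BJ)/def2-SVP to ωB97M-V/def2-TZVP this step's barrier goes from 23.7 kcal/mol to 28.5 kcal/mol: by +4.8 kcal/mol. That move has a median of +4.9 kcal/mol in its class (75 steps computed alike) and runs from +3.8 kcal/mol to +5.8 kcal/mol in eight of ten: this step lies inside that span. A next step of this class computed alike: its barrier at B3LYP-D3(BJ)/def2-SVP plus the class's median, give or take 1.1 kcal/mol, is what to expect at ωB97M-V/def2-TZVP: it held in eight of ten or more of these steps. For this step the sum is 28.6 kcal/mol and the barrier at ωB97M-V/def2-TZVP 28.5 kcal/mol: 0.1 kcal/mol apart, within the allowance; without the median added the miss is 4.8 kcal/mol; this step is one of the 75 steps counted.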